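Seeing `Cc1c(c([CH:2]=[O:5])c(O)c(c1C)O)COCc1ccccc1.[OH:4][C:11]([C@@H]1CCC[N:6]1[C:7]1=[CH:10]COCC1)=O>>C1C/[N+:6]([C@@H](C1)[C:11]([O-:4])=O)=[C:7]1/[C@H:10](COCC1)[C@H:2]([OH:5])c1c(c(C)c(c(c1O)O)C)COCc1ccccc1`, the forecaster thought of the proline acid as an internal proton shuttle. The step is an addition of a proline enamine to an aldehyde.

In the substrate, C2 is the aldehyde carbon and O5 its oxygen, on a benzene ring that also carries two hydroxyl groups, two methyl groups and a benzyloxymethyl arm. In the pyranone proline enamine, C7 carries N6 of the five-membered proline ring and is double-bonded to C10 inside a six-membered ring holding one oxygen. H4 stands on O4 of the acid group, whose carbon is C11. Between the two sides, C2-C10 forms, O5-H4 forms and H4-O4 breaks. C7-C10 turns into a single bond, N6-C7 rises to a double bond and C2-O5 becomes single. The product has a positive charge on N6, a negative charge on O4 and a hydroxyl group on C2.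

The forecaster expected one transition state with a compact cyclic arrangement. C10 should attack C2 while the acid should hand H4 from O4 to O5. It reasoned that delivering the proton this way would avoid a free alkoxide. The forecaster judged the aldehyde a poor electrophile because the hydroxyl and alkyl groups on the ring would push electron density into the carbonyl group. It reasoned that the gas phase would give no help with separated charge, so the proton transfer itself should have to pay for it. The forecaster expected a barrier slightly above that of a simpler aldehyde. It reasoned that a deactivated aldehyde and an unfavourable charged product would make the transition state fairly late in charge development. The new carbon-carbon bond should be long compared with a finished bond. The proton should have moved substantially towards O5, and the bond from H4 to O4 should be clearly stretched.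

Structures and energies come from OrbMol v2 (a neural network potential). Gas-phase free energy (low modes after Grimme, 1 atm and 298 K) is meant, measured from the complex of both partners.

How high is the step? The calculation gives a 16.2 kcal/mol barrier. The blind forecast of 15.0 kcal/mol for the barrier lay 1.2 kcal/mol too low. The step also carries a reaction energy of 4.6 kcal/mol, from the first minimum to the last. The barrier counts from a single conformer and arrangement of the partners, and a lower one is not ruled out.

Now the geometry, with the carbon framework as the first thing to look at. The new carbon-carbon bond shows C2-C10 measuring 2.03 Å at the transition state, beside C2-C10 of length 1.58 Å in the path's last minimum. The blind forecast of 2.00 Å for C2-C10 in the transition structure lay 0.03 Å too short.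

The bonds around it come next. GFN2-xTB provided the Wiberg bond orders. The new carbon-carbon bond has a bond order of 0.40 for C2-C10 at the saddle point. On the enamine side the computed structure shows a bond order of 1.35 for C7-C10, next to a bond order of 1.36 for N6-C7. The carbonyl group of the substrate comes in with a bond order of 1.37 for C2-O5, and the acid group with a bond order of 1.25 for O4-C11.

That leaves the proton. Its two bonds have a bond order of 0.18 for O5-H4 and a bond order of 0.66 for H4-O4. On the receiving side, the calculated structures show O5-H4 measuring 1.45 Å at the saddle point, beside an O5-H4 separation of 1.01 Å in the path's last minimum. On the giving side, the acid group shows H4-O4 measuring 0.98 Å at the reactant end of the path, beside H4-O4 measuring 1.04 Å at the saddle point. O5-H4 in the transition state, 1.45 Å, is longer than H4-O4, 1.04 Å. The blind forecast of 1.20 Å for H4-O4 in the transition state came out 0.16 Å too long. The potential stands in for ωB97M-V in def2-TZVPD. A correction fitted to DFT on like steps lowered the energy of the saddle point by three tenths of a kcal/mol. The drawing leaves out a hydrogen bond from a hydroxyl hydrogen of the substrate to O5, present at all three points.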